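What barrier and what transition state belong to the step `CC(=O)c1ccc([C:4]([C:3](C)=[CH2:1])=[N+:2]=[N-:9])cc1>>CC(=O)c1ccc([C:4]2=[C:3](C)[CH2:1][N:9]=[N:2]2)cc1`?

The forecaster's first thought on seeing these structures was that N9 would swing toward C1 while the pi electrons of the open chain would reorganise. The step drawn here, read from left to right, is a 1,5-electrocyclisation of a vinyldiazo compound to a 3H-pyrazole.

The drawing fixes the atoms. C4 carries the para-acetylphenyl ring and the diazo group, whose outer nitrogen is N9. C3 carries a methyl group and the methylene end C1. The product holds a five-membered ring with two adjacent nitrogens. C1-N9 is the one bond drawn as forming, and no bond is drawn as breaking. In the drawing C3-C4 rises to a double bond, and C1-C3 and N2-C4 each drop to a single bond.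

The forecaster judged that C1 would be an alkene carbon without special activation. It reasoned that the step would therefore lean on its pericyclic character and get no polar push. The forecaster expected the para-acetylphenyl group to pull electron density from the diazo carbon and so to raise the barrier somewhat. The aryl ring should also twist as the ring closed, at some cost in conjugation. The forecaster weighed these effects to reach its figure for the barrier. For the saddle point the forecaster pictured the forming bond stretched beyond its final single-bond length. That bond should also be clearly shorter than the separation in the open reactant. The forecaster reasoned that the carbon skeleton would have changed in part and that the forming bond would have come a good part of the way in distance. It concluded that the transition state would be central.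

The calculation locates a saddle point with a single imaginary frequency of 508i cm-1. Barriers are counted from the minimum at the reactant end of the path; unless something else is named they are given in electronic energy, in the gas phase, at ωB97M-V/def2-TZVP//B3LYP-D3(BJ)/def2-SVP. The climb to that saddle point comes out as a 24.1 kcal/mol barrier in electronic energy above the minimum at the reactant end of the path at ωB97M-V/def2-TZVP//B3LYP-D3(BJ)/def2-SVP in the gas phase. The blind forecast of 22.0 kcal/mol for the barrier in electronic energy above the minimum at the reactant end of the path at ωB97M-V/def2-TZVP//B3LYP-D3(BJ)/def2-SVP in the gas phase was 2.1 kcal/mol too low. The whole step carries a reaction energy of -17.2 kcal/mol in electronic energy between the minima at the two ends of the path at ωB97M-V/def2-TZVP//B3LYP-D3(BJ)/def2-SVP in the gas phase.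

Now the geometry of the new bond. The closed ring has C1-N9 at 1.46 Å at the product end of the path. Next comes C1-N9 at 2.20 Å at the transition state; the forecast of 2.15 Å for C1-N9 was 0.05 Å too short, which counts as a hit.

By bond order is meant the Wiberg bond order in the IAO basis, by charge the IAO charge, at B3LYP-D3(BJ)/def2-SVP. The charges begin at -0.30 e on C1 at the reactant end of the path and -0.11 e on N9. They then stand at -0.34 e on C1 at the transition state and -0.08 e on N9. Along the path the bonds change in one stage. The optimised structure shows C1-N9 with a bond order of 0.42 at the transition state, C3-C4 with a bond order of 1.32 and C1-C3 with a bond order of 1.46. The nitrogen pair has N2-N9 with a bond order of 2.12. C1-N9 has made 38% of its change in bond order. The blind forecast that the transition state would be central does not hold: the saddle point is early.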